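Ring of the reacting atoms at the saddle point, five of them, in the step `[CH:5]#[N+:8][NH-:7].Fc1c(F)c(F)c([C:1]#[CH:3])c(F)c1F>>Fc1c(F)c(F)c(-[c:1]2[nH:7][n:8][cH:5][cH:3]2)c(F)c1F`: C5, N8 and N7 come from the one molecule, C1 and C3 from the other. Reading the drawing, in `[CH:5]#[N+:8][NH-:7]` C5 is triply bonded to N8, N8 carries the formal plus charge, and N7 carries the formal minus charge and one hydrogen. In `[CH:3]#[C:1]c1c(F)c(F)c(F)c(F)c1F` C1 bears the pentafluorophenyl group, C3 bears the terminal hydrogen, and C3-C1 is the triple bond between them. Two bonds form: C5-C3 and N7-C1. Closing them gives a five-membered ring with N7 and N8 side by side, the pentafluorophenyl group on C1, and the hydrogen still on N7, which is `Fc1c(F)c(F)c(-c2ccn[nH]2)c(F)c1F`. The step drawn here, read from left to right, is a 1,3-dipolar cycloaddition of a nitrile imine to an alkyne.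

Note for later: the saddle point and the minima on both sides were optimised at B3LYP-D3(BJ)/def2-SVP, and every other level here is a single point on those structures. Open questions: how high is the barrier at each level, how far does each number stand from the one at the level of the geometries, and what does the reaction energy come to each time?

The level is B3LYP-D3(BJ)/def2-SVP in the gas phase, the energies are given in electronic energy and a barrier is counted from the separated molecules, unless something else is named. Starting there, the calculation has a barrier that comes to 3.7 kcal/mol in electronic energy above the separated molecules at B3LYP-D3(BJ)/def2-SVP in the gas phase. For the whole step there is a reaction energy that comes to -112.6 kcal/mol in electronic energy between the separate, relaxed molecules of the two sides at B3LYP-D3(BJ)/def2-SVP in the gas phase.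

Now the single points, one level at a time. The saddle point comes out with a barrier that comes to 6.4 kcal/mol in electronic energy above the separated molecules at M06-2X/6-311+G(d,p)//B3LYP-D3(BJ)/def2-SVP in the gas phase. Set against B3LYP-D3(BJ)/def2-SVP, M06-2X/6-311+G(d,p)//B3LYP-D3(BJ)/def2-SVP raises the barrier, counted from the separated molecules, by 2.7 kcal/mol; both barriers are in electronic energy in the gas phase. The two sides are separated by a reaction energy that comes to -112.0 kcal/mol in electronic energy between the separate, relaxed molecules of the two sides at M06-2X/6-311+G(d,p)//B3LYP-D3(BJ)/def2-SVP in the gas phase.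

Then the second single point, with a barrier that comes to 5.4 kcal/mol in electronic energy above the separated molecules at PBE0-D3(BJ)/def2-TZVP//B3LYP-D3(BJ)/def2-SVP in the gas phase. Set against B3LYP-D3(BJ)/def2-SVP, PBE0-D3(BJ)/def2-TZVP//B3LYP-D3(BJ)/def2-SVP raises the barrier, counted from the separated molecules, by 1.7 kcal/mol; both barriers are in electronic energy in the gas phase. Beside it goes a reaction energy that comes to -115.9 kcal/mol in electronic energy between the separate, relaxed molecules of the two sides at PBE0-D3(BJ)/def2-TZVP//B3LYP-D3(BJ)/def2-SVP in the gas phase.

The third single point has a barrier that comes to 9.4 kcal/mol in electronic energy above the separated molecules at ωB97X-D/def2-TZVP//B3LYP-D3(BJ)/def2-SVP in the gas phase. Set against B3LYP-D3(BJ)/def2-SVP, ωB97X-D/def2-TZVP//B3LYP-D3(BJ)/def2-SVP raises the barrier, counted from the separated molecules, by 5.7 kcal/mol; both barriers are in electronic energy in the gas phase. Last entry for these notes: a reaction energy that comes to -111.4 kcal/mol in electronic energy between the separate, relaxed molecules of the two sides at ωB97X-D/def2-TZVP//B3LYP-D3(BJ)/def2-SVP in the gas phase.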